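Start with the drawing, before any energy comes into it: `C=C[C:2]#[N+:4][O-:3].FC(F)(F)/[N:5]=[CH:7]/c1ccccc1>>C=C[C:2]1=[N:4][O:3][C@H:7](c2ccccc2)[N:5]1C(F)(F)F`. On the left, `C=C[C:2]#[N+:4][O-:3]` carries a vinyl group on C2, and C2 is bonded to N4, which carries O3. The partner `FC(F)(F)/[N:5]=[CH:7]/c1ccccc1` has a trifluoromethyl group on N5 and a phenyl group on C7. Two bonds form, C2-N5 and O3-C7, and a ring of five atoms closes in `C=C[C:2]1=[N:4][O:3][C@H:7](c2ccccc2)[N:5]1C(F)(F)F`. N5-C7 drops to a single bond, and C2-N4 drops from a triple to a double bond. The other member uses `[CH:2]#[N+:4][O-:3]` with the same partner and gives `FC(F)(F)[N:5]1[CH:2]=[N:4][O:3][C@H:7]1c1ccccc1`. The one change is the group on C2: vinyl in one member, hydrogen in the other. It stands directly on an atom that gains a bond.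

As someone deciding which of the two to try, I have three questions. What does this swap do to the barrier? What happens at C2 itself? And what happens at the other new bond, which closes the ring at the opposite end?

What follows is electronic energy at ωB97M-V/def2-TZVP on geometries from B3LYP-D3(BJ)/def2-SVP in the gas phase wherever nothing else is named, with each barrier counted from the separated molecules. In the calculation, going from the hydrogen member to the vinyl member lowers the barrier in electronic energy above the separated molecules at ωB97M-V/def2-TZVP//B3LYP-D3(BJ)/def2-SVP in the gas phase by 2.3 kcal/mol, from 13.4 kcal/mol to 11.1 kcal/mol.

Next come the transition states, each with its ring of five reacting atoms. The bond orders are of Wiberg's kind, in the IAO basis and the charges are IAO charges, at B3LYP-D3(BJ)/def2-SVP. As for their position on the path, the transition state is early in both members. The vinyl group sits on C2. The bond to ask about next is C2-N5, along with the charges on the other reacting atoms. The two members are about the same in the C2-N5 distance, the charge on O3, the charge on N5 and the charge on C7, all at the transition state. What about the charge on C2 itself? Here the computed structures give a clear answer: the charge on C2 at the transition state of the hydrogen member, -0.08 e, is more negative than that at the transition state of the vinyl member, 0.10 e. That leaves the second new bond, O3-C7. O3-C7 at the transition state of the hydrogen member, 2.34 Å, is longer than that bond at the transition state of the vinyl member, 2.27 Å.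

Where does the step end, once the ring is closed? The reaction energy in electronic energy between the separate, relaxed molecules of the two sides at ωB97M-V/def2-TZVP//B3LYP-D3(BJ)/def2-SVP in the gas phase for the hydrogen member, -39.0 kcal/mol, and that for the vinyl member, -38.0 kcal/mol, are about the same. For a second look at the barriers, the barrier in electronic energy above the separated molecules at B3LYP-D3(BJ)/def2-SVP in the gas phase for the hydrogen member, 9.5 kcal/mol, is higher than that for the vinyl member, 7.2 kcal/mol.

Does the barrier go along with the O3-C7 distance at the transition state?

In this pair the lower barrier in electronic energy above the separated molecules at ωB97M-V/def2-TZVP//B3LYP-D3(BJ)/def2-SVP in the gas phase goes with the shorter O3-C7 distance at the transition state.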